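Faced with `C[C:9](C)([C:6]#[N:1])[B:3](c1ccco1)c1ccco1>>C[C:9](C)=[C:6]=[N:1][B:3](c1ccco1)c1ccco1`, the forecaster pictured boron bridging C9 and N1 at the saddle point, with C6 between them. As drawn, from left to right, this step is a 1,3 shift of boron from carbon to nitrogen in alpha-boryl nitriles. In the structure on the left, C9 carries two methyl groups, the cyano group and B3, and B3 carries two furyl rings besides. On the right, B3 stands on N1 with its two furyl rings, and C9 keeps its two methyl groups. The bond B3-N1 forms and the bond B3-C9 breaks. C9-C6 is drawn single on the left and double on the right, while C6-N1 is drawn triple on the left and double on the right. The furyl rings and the methyl groups are drawn alike on both sides.

The forecaster reasoned that the two methyl groups on C9 would make the carbon-boron bond somewhat weak. It also reasoned that the forming cumulated carbon-carbon and carbon-nitrogen system would stabilise the density left on C9 as boron departed. Both effects should lower the barrier. The forecaster argued that the furyl rings would donate electron density into the empty boron orbital. That donation would reduce the Lewis acidity of boron and should make the donation from nitrogen to boron a little less favourable. Such a loss should push the barrier up somewhat. The originally linear cyano unit would also have to bend substantially so that the nitrogen lone pair could reach the empty boron orbital. The forecaster judged that bending to be intrinsically costly. From these effects the forecaster inferred a value for the barrier. For the geometry, the forecaster concluded that a bridging boron should leave both boron bonds considerably stretched. B3-C9 should lengthen from its value in the reactant, and B3-N1 should come out a little longer than B3-C9 at the saddle point. The forecaster assumed a reaction close to thermoneutral. A step so balanced should have a transition state roughly midway between its two ends.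

In the calculation the saddle point has a single imaginary frequency of 232i cm-1. Along the path the bonds change in one stage. For the energies, unless something else is named, barriers are counted from the minimum at the reactant end of the path and given in free energy (low modes after Grimme, 1 atm), in the gas phase, at ωB97M-V/def2-TZVP//B3LYP-D3(BJ)/def2-SVP. The climb to the saddle point comes out as a 25.3 kcal/mol barrier at ωB97M-V/def2-TZVP//B3LYP-D3(BJ)/def2-SVP in the gas phase, in free energy (low modes after Grimme, 1 atm), above the minimum at the reactant end of the path. The blind forecast of 28.0 kcal/mol for the barrier in free energy (low modes after Grimme, 1 atm) above the minimum at the reactant end of the path at ωB97M-V/def2-TZVP//B3LYP-D3(BJ)/def2-SVP in the gas phase proved 2.7 kcal/mol too high. Across the whole step the balance is a reaction energy of -0.2 kcal/mol at ωB97M-V/def2-TZVP//B3LYP-D3(BJ)/def2-SVP in the gas phase, in free energy (low modes after Grimme, 1 atm), between the minima at the two ends of the path.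

The geometry comes next. Boron begins on carbon with B3-C9 at 1.62 Å at the reactant end of the path. The optimised structure then has B3-C9 at 1.85 Å at the transition state, and the forecast of 1.78 Å for B3-C9 proved 0.07 Å too short, which counts as a hit. On the nitrogen side the geometry shows B3-N1 at 1.79 Å, and the forecast of 1.88 Å for B3-N1 proved 0.09 Å too long, which counts as a hit. The guess that B3-N1 would be a little longer than B3-C9 at the saddle point did not hold, however: it is the shorter of the two. The path ends with B3-N1 at 1.40 Å at the product end of the path.

The remaining question is how the electrons are shared along the way. For that question, charges are IAO charges and bond orders are Wiberg bond orders in the IAO basis, at B3LYP-D3(BJ)/def2-SVP. Boron carries a charge of 0.18 e on B3 at the reactant end of the path beside a charge of 0.23 e on B3 at the transition state. Nitrogen carries a charge of -0.27 e on N1 at the reactant end of the path beside a charge of -0.23 e on N1 at the transition state. The carbon that gives up boron has a charge of -0.10 e on C9 at the reactant end of the path beside a charge of -0.02 e on C9 at the transition state. The two boron bonds show a bond order of 0.52 for B3-N1 and a bond order of 0.55 for B3-C9. Along the carbon and nitrogen chain stand a bond order of 1.21 for C9-C6 and a bond order of 2.28 for C6-N1. Of the stretching of the two forming and breaking bonds in the imaginary mode, B3-N1 makes up 50%. How far have the bonds come? B3-N1 has made 41% of its change in bond order at the transition state, and B3-C9 has made 45% of its change in bond order. The two forming and breaking bonds have made 43% of their change in bond order on average, with a synchronicity of 0.96 at the transition state. The blind forecast that the transition state would be central holds: the saddle point is central.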